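Read off the drawing of `C/[N:2]=[CH:6]/[CH:9]=[C:3]=N>>C[N:2]1[CH:9]2[C:3](=N)[CH:6]12`: N2 carries a methyl group, C6 and C9 carry one hydrogen each, and C3 carries a terminal nitrogen with one hydrogen on it. The steps of one class all share one pattern of changing bonds between the same elements; in this step a carbon-carbon bond forms, a carbon-nitrogen bond forms, a carbon-carbon double bond becomes a single bond and a carbon-nitrogen double bond becomes a single bond; the members are steps that start from one molecule, taken from a public data set and computed anew. Membership goes by the changing bonds and by which of them share an atom, not by what else the molecule bears; the largest member has 9 non-hydrogen atoms. The reactant is an open chain of six heavy atoms, running from the methyl carbon through N2, C6, C9 and C3 to the terminal nitrogen. N2 and C6 share a double bond, C6 and C9 a single bond, and C9 and C3 a double bond. C3 holds a second double bond to the terminal nitrogen and bears no hydrogen. Two bonds form across the chain: C6-C3 forms between the two neighbours of C9, and C9-N2 forms between the two neighbours of C6. C9-C3 drops to a single bond, and C6-N2 drops to a single bond. The product is a fused bicycle of two three-membered rings that share one carbon-carbon bond. The shared edge is C6-C9, with one ring closing through N2 and the other through C3. C6 and C9 are now bridgehead carbons with one hydrogen each, N2 is a tertiary amine nitrogen with its methyl group, and C3 is a ring carbon with an exocyclic double bond to the terminal nitrogen. Geometries from B3LYP-D3(BJ)/def2-SVP; on them electronic energies in the gas phase, barriers from the minimum at the reactant end of the path. The barrier of this step: 78.6 kcal/mol at B3LYP-D3(BJ)/def2-SVP; 78.7 kcal/mol at ωB97M-V/def2-TZVP; the move, +0.1 kcal/mol. That move has a median of -2.8 kcal/mol in its class (91 steps computed alike) and runs from -6.6 kcal/mol to +1.3 kcal/mol in eight of ten: this step lies inside that span. A median move of -2.8 kcal/mol is less than the scatter around it: the allowance counts for more than the median; what carries over to a next step computed alike is the barrier at B3LYP-D3(BJ)/def2-SVP plus the class's median, with an allowance of 4.1 kcal/mol, as an estimate of the barrier at ωB97M-V/def2-TZVP: eight of ten or more of the counted steps lay inside. With nothing added this step's barrier at B3LYP-D3(BJ)/def2-SVP lies 0.1 kcal/mol from the one at ωB97M-V/def2-TZVP; the class's median brings it to 75.8 kcal/mol, which is 2.9 kcal/mol off: within the allowance; on this step the median added makes the miss larger, not smaller. This step is itself among the 91 steps counted.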